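The forecaster pictured the two molecules closing to a ring through a single transition state. A sceptic asks at once who is who: partner A is `C[CH:6]=[C:5]=O`, which bears C5 and C6, and partner B is `[O:4]=[CH:9]CF`, which bears O4 and C9. The drawn product holds a four-membered ring. Two new bonds must form, C6-C9 and C5-O4.

The forecaster judged C5 to be strongly electrophilic and expected O4 to attack it. It reasoned that C5-O4 would be the leading event, while C6-C9 should stay long. It thought the methyl group on C6 and the fluoromethyl group on C9 would roughly offset each other. The forecaster reasoned that no solvent would stabilise the charge separation along the path, and it judged the height of the barrier from that. It expected C5-O4 to lie between a van der Waals contact and the final ester bond. C6-C9 should remain the longer of the two. The forecaster concluded that one developed bond and one distant bond would make the transition state central.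

Each of these claims can be tested, beginning with the path itself. Is there one saddle point between the two ends? The calculation locates a single imaginary frequency of 491i cm-1, and along the path the bonds change in one stage.

What do the forming bonds measure at that point? The optimised structure has a C6-C9 distance of 2.19 Å at the transition state. The forecast of 2.30 Å for C6-C9 is 0.11 Å longer than the calculated value and counts as a hit. The second bond comes in with a C5-O4 distance of 1.92 Å. The forecast of 1.80 Å for C5-O4 is 0.12 Å shorter than the calculated value and counts as a hit. Those two values mean little without a yardstick, and the closed ring supplies one, with a C6-C9 distance of 1.55 Å at the product end of the path and a C5-O4 distance of 1.38 Å. How does the imaginary mode divide its motion? Here of the stretching of the two forming bonds in the imaginary mode, C6-C9 makes up 30%, and of the stretching of the two forming bonds in the imaginary mode, C5-O4 makes up 70%.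

Next comes the energy, and a convention has to be stated along with it: barriers are counted from the complex of the two partners; unless something else is named they are given in enthalpy, in the gas phase, at ωB97M-V/def2-TZVP//B3LYP-D3(BJ)/def2-SVP. What is the climb made of? Splitting the saddle point into its two distorted partners, the calculation reports that the 17.1 kcal/mol of electronic energy to distort partner A, the 7.5 kcal/mol of electronic energy to distort partner B and the electronic interaction energy of -5.9 kcal/mol between them add up to the barrier of 18.7 kcal/mol in electronic energy above the separated molecules at B3LYP-D3(BJ)/def2-SVP in the gas phase. Which partner pays the larger share? The electronic distortion energy of partner A at B3LYP-D3(BJ)/def2-SVP in the gas phase, 17.1 kcal/mol, is larger than that of partner B, 7.5 kcal/mol. That split still leaves open the height from the resting complex, and the answer is a 25.9 kcal/mol barrier in enthalpy above the complex of the two partners at ωB97M-V/def2-TZVP//B3LYP-D3(BJ)/def2-SVP in the gas phase. The blind forecast of 24.0 kcal/mol for the barrier in enthalpy above the complex of the two partners at ωB97M-V/def2-TZVP//B3LYP-D3(BJ)/def2-SVP in the gas phase lies 1.9 kcal/mol under the calculated value and counts as a hit. And what lies at the far end of the step? There the calculation arrives at a -28.8 kcal/mol reaction energy in enthalpy between the minima at the two ends of the path at ωB97M-V/def2-TZVP//B3LYP-D3(BJ)/def2-SVP in the gas phase.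

Two questions remain: what the electrons do, and where on the path the saddle point stands. Both need definitions: charges are IAO charges and bond orders are Wiberg bond orders in the IAO basis, at B3LYP-D3(BJ)/def2-SVP. Which orbital pair lies closer? The gap from the HOMO of partner B to the LUMO of partner A at B3LYP-D3(BJ)/def2-SVP, 6.5 eV, is larger than the gap from the HOMO of partner A to the LUMO of partner B at B3LYP-D3(BJ)/def2-SVP, 4.9 eV. Which way does charge travel between the molecules? At the saddle point, partner A has given up 0.12 e of charge at the transition state, and partner B has taken up 0.12 e of charge at the transition state. Can a single atom show it? The computed path has O4 with a charge of -0.37 e at the reactant end of the path, then O4 with a charge of -0.46 e at the transition state.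

How far have the forming bonds come? The saddle point carries a C6-C9 bond order of 0.34 and a C5-O4 bond order of 0.34. The two bonds of the old double-bond positions stand beside them with a C6-C5 bond order of 1.37 and a C9-O4 bond order of 1.41. Measured against the whole path, C6-C9 has made 34% of its change in bond order, and C5-O4 has made 32% of its change in bond order. The blind forecast that the transition state would be central does not hold: the saddle point is early.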